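`[CH2:6]=[N+:9]=[N-:3].CS[C:8](C)=[CH2:7]>>CS[C@@:8]1(C)[N:3]=[N:9][CH2:6][CH2:7]1`

`[CH2:6]=[N+:9]=[N-:3].C[C:8]([N+](=O)[O-])=[CH2:7]>>C[C@@:8]1([N+](=O)[O-])[N:3]=[N:9][CH2:6][CH2:7]1`

The two reactions drawn here belong to one class: read from left to right, each is a 1,3-dipolar cycloaddition of a diazo compound to an alkene.

What stays the same is the diazo compound: both reactions start from diazomethane, with its carbon C6, central nitrogen N9 and end nitrogen N3. The alkene keeps the same skeleton too: a terminal methylene carbon C7, double-bonded to C8, and C8 carries a methyl group. In the methylthio member and the nitro member alike, two bonds form, C6-C7 and N3-C8, and none of the drawn bonds breaks; C6-N9 drops to a single bond, and C7-C8 drops to a single bond. The one group that differs sits directly on C8, an atom that takes on a new bond: the methylthio member has a methylthio group there, joined through sulfur, and the nitro member has a nitro group, joined through nitrogen. Each product is a five-membered ring of C6, C7, C8, N3 and N9 with a nitrogen-nitrogen double bond, and C8 is a ring carbon carrying the methyl group and the varied group.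

Two barriers that lie 1.0 kcal/mol or less apart count as too close to call; the kind of energy and the level stay the same throughout: electronic energy, at B3LYP-D3(BJ)/def2-SVP; both media use one set of geometries, optimised in the gas phase; the two barriers have the same kind of zero: the separated molecules.

The barriers in the gas phase are 12.3 kcal/mol for the methylthio member and 5.6 kcal/mol for the nitro member: the nitro member has the lower barrier, by 6.7 kcal/mol.

The methylthio member comes to a barrier of 13.5 kcal/mol in a conductor-like polarizable continuum model of acetonitrile, the nitro member to one of 3.5 kcal/mol; the gap is 10.0 kcal/mol, and the lower barrier is the nitro member's.

The barriers move by +1.2 kcal/mol for the methylthio member and by -2.1 kcal/mol for the nitro member between the gas phase and the conductor-like model of acetonitrile; the nitro member's barrier less the methylthio member's makes a gap of -6.7 kcal/mol before the change and of -10.0 kcal/mol after, a move of 3.3 kcal/mol.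

For the 122 pairs counted in this class, which 141 reactions make up, the median size of a barrier's move is 0.8 kcal/mol, that of a gap's move 0.5 kcal/mol; 1.1 kcal/mol or less is the move of eight gaps in ten; of the 101 pairs whose gap is called in the gas phase, the order in the conductor-like model of acetonitrile is the same in 96, the reverse in none and too close to call in 5; the count takes in this pair too.

As for a further pair of this class, carry the gap over from the gas phase to the conductor-like model of acetonitrile unchanged and allow 1.1 kcal/mol, which covers eight cases of ten; the barriers themselves move somewhat further: 0.8 kcal/mol in the median against 0.5 kcal/mol, less than twice as far; these numbers leave aside how near the continuum model comes to the truth.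

Here the gap moves by 3.3 kcal/mol, which is beyond the allowance of 1.1 kcal/mol; the nitro member has the lower barrier in the gas phase and in the conductor-like model of acetonitrile alike: the order holds.

How often such an estimate holds was counted on some computed cases of the class; for further cases it may hold less often.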